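In `C[C@H]1[C@H](CO)[C@@:8]2(C)[N:1]=[N:3][C@@H:4]1[N:9]=[N:6]2>>C[C@H]1[C@H](CO)[C:8](C)=[N:1][N:3]=[CH:4]1.[N:9]#[N:6]`, the bonds that have to be broken are C8-N6 and N9-C4, and no bond has to be made between atoms that start unbonded. The reactant `C[C@@H]1[C@H:4]2[N:9]=[N:6][C@:8](C)([N:1]=[N:3]2)[C@H]1CO` is a bicyclic molecule with C8 and C4 as its two bridgeheads. Three bridges of two atoms each join these carbons: N1 and N3, N6 and N9, and a pair of saturated carbons. Any two bridges close a six-membered ring, and the drawing holds three such rings. The products are `CC1=NN=C[C@@H](C)[C@@H]1CO`, which has one six-membered ring, and `N#N`, dinitrogen. As drawn, from left to right, this step is a retro-Diels-Alder loss of dinitrogen from the bicyclic adduct of an azine and an alkene.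

Read from the reactant, the bridge of N6 and N9 is the part that leaves, through the two bonds named at the start. N6 and N9 are joined by a double bond in the reactant, and N6-N9 rises to a triple bond in the dinitrogen. The bridge of N1 and N3 stays in the ring, where N3-N1 drops to a single bond. In the same step C8-N1 rises to a double bond, and C4-N3 rises to a double bond. The ring of the product therefore holds the chain C8, N1, N3, C4, closed by the two saturated carbons.

The two carbons that lose a nitrogen differ in what they bear. C8 carries a methyl group and no hydrogen, and its third ring neighbour, beside N1 and N6, is the saturated carbon with the hydroxymethyl group. C4 carries a hydrogen, and its third ring neighbour, beside N3 and N9, is the saturated carbon with the second methyl group. Each of these two saturated carbons also carries a hydrogen, and they are bonded to each other. The four nitrogens bear no substituent. On the product side, C8 carries its methyl group and C4 its hydrogen, each now at a carbon of a carbon-nitrogen double bond.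

How far a bond has come means the share that it has made of its change in Wiberg bond order between the path's two ends; energies are electronic, at B3LYP-D3(BJ)/def2-SVP, in the gas phase, counted from the minimum at the reactant end of the path. 10.1 kcal/mol up to the saddle point, -32.7 kcal/mol from end to end of the path. The saddle point in numbers: C8-N6 1.85 Å (bond order 0.53) and N9-C4 1.79 Å (bond order 0.58). On the mean the two breaking bonds have come 43% of their way at the saddle point; the 376 steps of its class computed alike show a median of 39%, eight of ten between 36% and 42%: this step lies at the upper edge of that span, within a point of its end. Halved at the median of their reaction energies, -35.3 kcal/mol, these steps show a median of 38% at the saddle points of the more downhill half and of 39% in the other half: within a point of each other: in this class the two halves do not part; this step is of the less downhill half. Over 167 classes computed alike the classes' saddle points lie at a median of 26% in the most downhill third of the classes, by their median reaction energies (-107.9 kcal/mol to -35.0 kcal/mol), of 39% in the middle third and of 51% in the third at the uphill end (-7.8 kcal/mol to +38.4 kcal/mol); this step's class, at -35.3 kcal/mol, stands in the first third; for related steps textbooks know this direction, the more downhill the earlier the saddle point, as the Hammond postulate. Within 3 points of the median of this step's class: there lie eight of ten or more of its steps, and so much a next step of the class has to allow for.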